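In `[CH2:3]=[CH:2]/[CH:9]=[CH:1]/OC` the end carbon C1 of the diene bears a methoxy group; in `[CH2:3]=[CH:2]/[CH:9]=[CH:1]/C` C1 bears a methyl group. Each diene meets `C=C[CH:8]=[O:6]`, whose carbonyl carbon is C8 and whose carbonyl oxygen is O6. The other end of the diene, C3, is a plain methylene end. C1-C8 forms, C3-O6 forms and closes a ring of six atoms, C9-C2 rises to a double bond, and C1-C9, C2-C3 and C8-O6 drop to single bonds. The varied group therefore sits on an atom that gains a bond.

What should this change do to the barrier? The forecaster reasoned that both groups would donate electron density into the diene, and that the methoxy group would do so much more strongly through its lone pair. That donation should raise the occupied orbital of the diene and narrow its gap to the empty orbital of the carbonyl. The forecaster concluded that the methoxy member would have the lower barrier, and it guessed a size for the gap.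

Energies are given in electronic energy at ωB97M-V/def2-TZVP//B3LYP-D3(BJ)/def2-SVP in the gas phase, unless something else is named, and a barrier is counted from the separated molecules. Each member's transition state is the exo one; the endo paths are not compared here. On the order of the two members, the blind forecast that the methoxy member would have the lower barrier does not hold: the barrier in electronic energy above the separated molecules at ωB97M-V/def2-TZVP//B3LYP-D3(BJ)/def2-SVP in the gas phase for the methyl member, 28.6 kcal/mol, is lower than that for the methoxy member, 32.1 kcal/mol. The blind forecast of 2.0 kcal/mol for the gap by which the methoxy member would lie below the other, both barriers taken in electronic energy above the separated molecules at ωB97M-V/def2-TZVP//B3LYP-D3(BJ)/def2-SVP in the gas phase, came out 5.5 kcal/mol too large.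

How far apart do the two barriers stand? Going from the methyl group to the methoxy group on C1, the barrier in electronic energy above the separated molecules at ωB97M-V/def2-TZVP//B3LYP-D3(BJ)/def2-SVP in the gas phase of the methoxy member lies 3.5 kcal/mol above that of the methyl member.

What do the two transition states show at the reacting atoms? The bond orders are of Wiberg's kind, in the IAO basis and the charges are IAO charges, at B3LYP-D3(BJ)/def2-SVP. The varied group stands on C1, one end of the forming bond C1-C8. The charge on C1 at the transition state of the methoxy member, 0.06 e, is more positive than that at the transition state of the methyl member, -0.13 e. At C8, the other end of that bond, the methoxy member has a charge of 0.11 e on C8 at the transition state of the methoxy member, and the methyl member has a charge of 0.13 e on C8 at the transition state of the methyl member.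

What of the remaining new bond, C3-O6, and of the overall progress? The two members are about the same in the mean share of their change in bond order that the two forming bonds have made, the charge on C3 and the charge on O6, all at the transition state.

How evenly do the bonds change? The synchronicity at the transition state of the methoxy member, 0.86, is smaller than that at the transition state of the methyl member, 0.94. On the place of the saddle point along the path, the transition state is central in both members.

Where does each reaction end? The reaction energy in electronic energy between the separate, relaxed molecules of the two sides at ωB97M-V/def2-TZVP//B3LYP-D3(BJ)/def2-SVP in the gas phase for the methoxy member, -18.0 kcal/mol, is higher than that for the methyl member, -22.5 kcal/mol.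

The method that gave the geometries has barriers of its own: the barrier in electronic energy above the separated molecules at B3LYP-D3(BJ)/def2-SVP in the gas phase for the methyl member, 22.8 kcal/mol, is lower than that for the methoxy member, 25.7 kcal/mol.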